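`F[B-:2](F)([CH2:4][CH:5]=[CH2:3])[N+:1](Cc1ccncc1)=[CH2:7]`

Boron B2 carries two fluorines and an allyl group and is bonded to N1, and N1 carries a methylene link to a pyridine ring as well as a double bond to the methylene carbon C7. The reaction as drawn is `F[B-:2](F)([CH2:4][CH:5]=[CH2:3])[N+:1](Cc1ccncc1)=[CH2:7]>>F[B:2](F)[N:1](Cc1ccncc1)[CH2:7][CH2:3][CH:5]=[CH2:4]`. The step drawn here, read from left to right, is a transfer of the allyl group from boron to the imine carbon within the adduct of an allylborane with an imine, over a ring of six, giving an aminoborane.

The starting adduct is a neutral molecule with two formal charges, minus on B2 and plus on N1. The allyl group is bonded to boron through its methylene C4; C5 is its central carbon, and C3 is its terminal methylene, joined to C5 by the double bond. C7 carries two hydrogens and has N1 as its other partner. The pyridine ring is attached at the carbon opposite its ring nitrogen, outside the reacting atoms.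

The new bond C3-C7 forms, joining the terminal alkene carbon of the allyl group to C7, and C4-B2 breaks. C3-C5 drops to a single bond, C5-C4 rises to a double bond, and N1-C7 drops to a single bond. At the saddle point the reacting atoms B2, N1, C7, C3, C5 and C4 form a ring of six, a chair. In the product `[CH2:4]=[CH:5][CH2:3][CH2:7][N:1](Cc1ccncc1)[B:2](F)F` the formal charges are gone: B2 bears two fluorines and N1, N1 bears B2, C7 and the methylene link to the pyridine ring, and C7 now heads a chain of four carbons that ends in the double bond C5-C4, with C4 as its terminal methylene.

The two barriers are taken from the reactant at its lowest located minimum; one level serves throughout, B3LYP-D3(BJ)/def2-SVP, for geometries and harmonic frequencies too; free energies are for an ideal gas at 1 atm, 298.15 K; in this class one molecule passes through the saddle point. A Gibbs free energy of activation adds to the electronic barrier the changes in zero-point energy, thermal enthalpy and, times minus the temperature, entropy. In free energy the barrier of this step reads 7.2 kcal/mol, in electronic energy 5.2 kcal/mol: they differ by the correction, +2.0 kcal/mol. The class is counted over 192 steps: their median correction is +1.6 kcal/mol, and four in five of them fall between +1.0 kcal/mol and +2.4 kcal/mol; the step told here lies inside that range. On a further step of the class add 1.6 kcal/mol to the electronic barrier and keep a margin of 0.8 kcal/mol: that held in at least four of five counted steps. For this step the sum is 6.8 kcal/mol, the computed barrier 7.2 kcal/mol: a gap of 0.4 kcal/mol, inside the margin.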